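Student: In `C[N+:7](C)([C@@H:3](CCC(F)F)[CH3:8])[O-:6]>>FC(F)CC[CH:3]=[CH2:8].C[N:7](C)[OH:6]`, which bonds have to be made and broken, and what stands on each side?

Tutor: H8-O6 has to form, and H8-C8 and C3-N7 have to break. As drawn, from left to right, this step is a Cope elimination. The left side is a single molecule, the amine oxide `[CH3:8][C@H:3](CCC(F)F)[N+:7](C)(C)[O-:6]`. N7 carries a formal positive charge and O6 a formal negative charge. Besides O6, N7 bears two methyl groups and C3. C3 is a stereocentre: it bears one hydrogen, N7, the methyl carbon C8, and a chain of two methylene groups ending in a carbon with two fluorines and one hydrogen. H8 is one of the three hydrogens on C8. The right side holds two molecules. The first is the alkene `[CH2:8]=[CH:3]CCC(F)F`, in which C8-C3 rises to a double bond. C8 is now a methylene end with two hydrogens, and C3 bears one hydrogen and the chain. The second is the hydroxylamine `C[N:7](C)[OH:6]`, in which O6 bears the former H8 and N7 bears its two methyl groups. N7 and O6 are neutral as drawn.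

By reaction energy is meant the difference between the separate, relaxed molecules of the two sides; one set of geometries, optimised at B3LYP-D3(BJ)/def2-SVP, serves both levels; all energies are electronic energies in the gas phase. The reaction energy of this step is 9.3 kcal/mol at B3LYP-D3(BJ)/def2-SVP, 5.2 kcal/mol at B3LYP-D3(BJ)/def2-TZVP: a shift of -4.1 kcal/mol. For this class (81 counted steps), the shift has its median at -3.1 kcal/mol; -4.4 kcal/mol to -2.0 kcal/mol holds eight of ten; among those counted, this step lies inside that span. On a further step of the class, its reaction energy at B3LYP-D3(BJ)/def2-SVP less 3.1 kcal/mol stands for the one at B3LYP-D3(BJ)/def2-TZVP; 1.3 kcal/mol is the margin, as far as that span reaches from the median; what the margin covers is the shift's spread among the counted steps, not the error of either level. This step by the rule: 9.3 kcal/mol less 3.1 kcal/mol comes to 6.2 kcal/mol; the calculation at B3LYP-D3(BJ)/def2-TZVP has 5.2 kcal/mol, 1.0 kcal/mol away, inside the margin; the rule aside, 4.1 kcal/mol separates the value at B3LYP-D3(BJ)/def2-SVP from the value at B3LYP-D3(BJ)/def2-TZVP.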